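The bonds to be made and broken can be read from the labelled reaction `CO/[CH:9]=[CH:5]/C#N.FC(F)(F)[C:3](=[O:6])[O:7][OH:10]>>CO[C@H:9]1[C@H:5](C#N)[O:10]1.FC(F)(F)[C:3]([OH:6])=[O:7]`: C9-O10, C5-O10 and H10-O6 form, while O10-H10 and O10-O7 break. The step drawn here, read from left to right, is an epoxidation of an alkene by a peracid (the Prilezhaev reaction). The alkene `CO/[CH:9]=[CH:5]/C#N` has its double bond between C9 and C5, and each of these two carbons carries one hydrogen. C9 also bears a methoxy group, attached through its oxygen, and C5 bears a cyano group, attached through its carbon. As drawn, the methoxy and cyano groups lie on opposite sides of the double bond. The peracid `[O:6]=[C:3]([O:7][OH:10])C(F)(F)F` is trifluoroperacetic acid. Its carbon C3 bears the trifluoromethyl group, a double bond to O6 and a single bond to O7. O7 is joined by a single bond to O10, the end oxygen of the peroxy unit, and O10 holds H10. O10 is the atom transferred to the alkene: it parts from O7 and from H10 and becomes bound to both C9 and C5. H10 goes to O6, within the same molecule. In the alkene, C9-C5 drops to a single bond. In the peracid, O7-C3 rises to a double bond and C3-O6 drops to a single bond. All of these changes belong to the same step. New in the product `CO[C@@H:9]1[O:10][C@H:5]1C#N` is a three-membered epoxide ring of C9, C5 and O10, with the methoxy group on C9 and the cyano group on C5. The other product, `[O:7]=[C:3]([OH:6])C(F)(F)F`, is trifluoroacetic acid, with O7 as its carbonyl oxygen and O6 as its hydroxyl oxygen. Counted from the separated molecules: electronic energies, gas phase, geometries from B3LYP-D3(BJ)/def2-SVP throughout. +12.3 kcal/mol: by so much this step's barrier moves from B3LYP-D3(BJ)/def2-SVP, 9.9 kcal/mol, to ωB97M-V/def2-TZVP, 22.2 kcal/mol. Among the 149 steps of its class computed alike the median move is +12.4 kcal/mol; between +10.9 kcal/mol and +13.4 kcal/mol lie eight of ten: this step lies inside that span. In eight of ten or more of these steps the class's median, added to the barrier at B3LYP-D3(BJ)/def2-SVP, gave the barrier at ωB97M-V/def2-TZVP to within 1.5 kcal/mol: on a next step of the class computed alike allow for that much. Tried on this step: 22.3 kcal/mol expected, 22.2 kcal/mol found at ωB97M-V/def2-TZVP: off by 0.1 kcal/mol, inside the allowance.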